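Groups at the reacting atoms, straight off the drawing: `Clc1cccc(/[N:3]=[CH:1]/[O:4][c:5]2ccccc2)c1>>Clc1cccc([N:3]([CH:1]=[O:4])[c:5]2ccccc2)c1`. As drawn, from left to right, this step is a Chapman rearrangement. The left side is a single neutral molecule, `Clc1cccc(/[N:3]=[CH:1]/[O:4][c:5]2ccccc2)c1`, a phenyl imidate. N3 is its imine nitrogen and carries a phenyl ring with a chlorine meta to N3. C1 is the imine carbon and bears a single hydrogen. O4 bridges C1 and C5. C5 is the ipso carbon of a second phenyl ring, this one with no substituent, and the chlorine-bearing ring has no bond to it on the left side. The right side is again a single neutral molecule, `[O:4]=[CH:1][N:3]([c:5]1ccccc1)c1cccc(Cl)c1`, a formamide in which N3 is the amide nitrogen, C1 the formyl carbon and O4 the carbonyl oxygen. Both aryl rings stand on N3 there, the chlorinated one and the unsubstituted one through C5. One bond is new on the product side, C5-N3, and one is gone, C5-O4. C1-N3 drops to a single bond and O4-C1 rises to a double bond. O4 has C1 as its one neighbour on the right side, and it carries no aryl group there. Neither side holds a formal charge, and the atom count is the same on both sides, which makes the two molecules isomers. A reaction energy here is the product side's energy less the reactant side's, taken between the reactant and the product, each at its lowest located minimum; the class is one in which one molecule becomes another; everything here is at B3LYP-D3(BJ)/def2-SVP in the gas phase, the geometries and harmonic frequencies too. A correction of +0.3 kcal/mol leads from this step's reaction energy of -17.6 kcal/mol in electronic energy to -17.3 kcal/mol with zero-point energy. Every vibration keeps some energy even at absolute zero, its zero-point energy; as many molecules leave as entered, and what changes is how stiff the vibrations are. Whatever the class, over 14,077 computed steps in which one molecule becomes another, the largest with 26 non-hydrogen atoms, the correction has a median of 0.0 kcal/mol, and four in five lie between -0.9 kcal/mol and +1.8 kcal/mol; for a step whose class is not counted, that gives: the electronic reaction energy as it stands, margin 1.8 kcal/mol. In this class by itself 151 steps are counted: a median correction of +0.6 kcal/mol, with four in five from +0.3 kcal/mol to +0.8 kcal/mol; the step told here stands at the lower end of that range. The class's rule gives a further step's reaction energy with zero-point energy as its electronic reaction energy plus 0.6 kcal/mol, give or take 0.3 kcal/mol (how far that range reaches from its median); it is the correction's spread that the margin measures: how accurate the reaction energy is at this level is another matter. This step by the coarser rule: -17.6 kcal/mol unchanged, against -17.3 kcal/mol from the calculation, a gap of 0.3 kcal/mol, inside that rule's margin of 1.8 kcal/mol. With the class known, -17.6 kcal/mol plus 0.6 kcal/mol comes to -17.0 kcal/mol, which leaves 0.3 kcal/mol to the computed -17.3 kcal/mol, inside the class's margin of 0.3 kcal/mol; the two estimates are equally close.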